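In `C1CC[CH:4]=[C:8]([CH:7]=[CH2:6])C1.c1ccc([CH:3]=[S:1])cc1>>c1ccc([C@@H:3]2[CH2:6][CH:7]=[C:8]3CCCC[C@H:4]3[S:1]2)cc1`, which bonds have to be made and broken, and what sits at the atoms that react?

Two bonds have to be made, C6-C3 and C4-S1. Three drawn double bonds give up their second bond: C3-S1, C6-C7 and C8-C4 each drop to a single bond, and C7-C8 rises to a double bond. As drawn, from left to right, this step is a hetero-Diels-Alder reaction of a diene with a thiocarbonyl compound.

Take the diene, `[CH2:6]=[CH:7][C:8]1=[CH:4]CCCC1`: a six-membered carbon ring with one ring double bond, C8-C4, and a vinyl group on C8. Its two ends are C6 and C4. C6 is a methylene end, a terminal carbon with two hydrogens. C4 is a ring carbon with one hydrogen, and its other neighbour is a ring methylene. C7 and C8 are the inner carbons of the diene: C7 bears one hydrogen, and C8 bears a ring methylene. The partner, `[S:1]=[CH:3]c1ccccc1`, is thiobenzaldehyde: C3 bears one hydrogen and a phenyl group and is double-bonded to S1.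

At the saddle point the reacting atoms form a ring of six atoms, and its shape is exo, with phenyl as the reference group.

The product, `[CH:7]1=[C:8]2CCCC[C@H:4]2[S:1][C@H:3](c2ccccc2)[CH2:6]1`, holds a new six-membered ring of S1, C3, C6, C7, C8 and C4, fused to the carbon ring along C8-C4. C3 now bears the phenyl group, one hydrogen, S1 and C6, and C4 now bears S1 and one hydrogen beside its two carbon neighbours.

One level throughout, B3LYP-D3(BJ)/def2-SVP, gas phase, geometries and harmonic frequencies included; in this class two molecules meet at the saddle point; each barrier is taken from the separated molecules. A barrier with zero-point energy is the electronic barrier plus the change in the energy that vibrations retain at absolute zero. This step shows 2.8 kcal/mol as electronic barrier and 4.0 kcal/mol with zero-point energy, hence a correction of +1.2 kcal/mol. +1.4 kcal/mol is the median correction over 148 of the class's steps, and +0.9 kcal/mol to +1.8 kcal/mol holds four in five of them; the step told here lies inside that range. For a further step of the class: its electronic barrier plus 1.4 kcal/mol, margin 0.5 kcal/mol: enough in at least four of five counted steps. The rule's answer for this step is 4.2 kcal/mol, the calculated barrier 4.0 kcal/mol; they part by 0.2 kcal/mol: inside the margin.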